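`C[Si](C)(C)[C@H:6]1[CH:8]=[CH:2][O:1]1>>C[Si](C)(C)/[CH:6]=[CH:8]/[CH:2]=[O:1]`

`CCC(=O)[C@H:6]1[CH:8]=[CH:2][O:1]1>>CCC(=O)/[CH:6]=[CH:8]/[CH:2]=[O:1]`

Taken from left to right as drawn, each of the two reactions is a four-electron ring opening of a 2H-oxete.

The trimethylsilyl member and the propanoyl member alike have on the left-hand side a four-membered ring of one oxygen and three carbons, and on the right-hand side an open chain. In the ring of each member, O1 is bonded to C2 and C6, a double bond joins C2 and C8, and C6 is a saturated carbon. Between the two sides, O1-C6 breaks and the ring is gone. C2-C8 drops to a single bond, C8-C6 rises to a double bond, and O1-C2 rises to a double bond, so O1 is a carbonyl oxygen on the right-hand side. The changed group is bonded directly to C6, an atom whose bonds change, on both sides: a trimethylsilyl group through its silicon in the trimethylsilyl member, a propanoyl group through its carbonyl carbon in the propanoyl member. On the right-hand side, C6 is the chain end opposite O1.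

The reaction energies compared are electronic ones, for the gas phase; a difference of 1.0 kcal/mol or less is too close to call; above that, the lower reaction energy is the more negative or less positive one; both reaction energies are defined alike: the difference between the reactant and the product, each at its lowest located minimum, with the left-hand side subtracted; reactants and products keep the structures optimised at B3LYP-D3(BJ)/def2-SVP, at whichever level their energy is computed.

At B3LYP-D3(BJ)/def2-SVP the reaction energy of the trimethylsilyl member is -30.5 kcal/mol and that of the propanoyl member -29.9 kcal/mol, 0.6 kcal/mol from each other: no lower member is named.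

The trimethylsilyl member's reaction energy at B3LYP-D3(BJ)/def2-TZVP amounts to -32.6 kcal/mol, the propanoyl member's to -30.9 kcal/mol; the trimethylsilyl member's reaction energy is the lower of the two, by 1.7 kcal/mol.

Run the propanoyl member's reaction forwards and the trimethylsilyl member's backwards, on paper: the energy of that exchange is the propanoyl member's reaction energy less the trimethylsilyl member's.

On going from B3LYP-D3(BJ)/def2-SVP to B3LYP-D3(BJ)/def2-TZVP the reaction energy of the trimethylsilyl member shifts by -2.1 kcal/mol, the one of the propanoyl member by -1.0 kcal/mol; the difference reads +0.6 kcal/mol at B3LYP-D3(BJ)/def2-SVP and +1.7 kcal/mol at B3LYP-D3(BJ)/def2-TZVP and so changes by 1.1 kcal/mol.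

For this class the count runs over 368 pairs, which draw on 264 reactions: a pair's difference changes by a median of 0.6 kcal/mol, against 0.9 kcal/mol for a reaction energy alone, both as sizes; in eight pairs out of ten the change is 1.2 kcal/mol or less; ranking is possible at B3LYP-D3(BJ)/def2-SVP for 303 pairs: at B3LYP-D3(BJ)/def2-TZVP the ranking comes out the same in 286, opposite in none, too close to call in 17; the pairs counted for the class include this pair.

For a pair of the class that was not counted, estimate the difference at B3LYP-D3(BJ)/def2-TZVP by the one at B3LYP-D3(BJ)/def2-SVP; eight times out of ten the two lie within 1.2 kcal/mol; the ranking is kept in 286 of 303 ranked pairs; for a single reaction energy the median shift is 0.9 kcal/mol: above a difference's 0.6 kcal/mol, yet under twice that; the accuracy of either level is not what these counts test.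

Carried over unchanged, this pair's difference would be off by 1.1 kcal/mol, within the 1.2 kcal/mol allowed; and a ranking is possible at B3LYP-D3(BJ)/def2-TZVP (the trimethylsilyl member lower) but not at B3LYP-D3(BJ)/def2-SVP.

How often such an estimate holds was counted on some computed cases of the class; for further cases it may hold less often.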